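Start with what you can read off the two drawings, `FC(F)(F)c1ccc([N:4]=[N+:9]=[N-:5])cc1` and `C/[CH:1]=[CH:8]\CC#N`. The azide is a chain of three nitrogens. N4 carries the aryl ring, and that ring bears a trifluoromethyl group. N9 stands in the middle of the chain, and N5 at its end carries no substituent at all. Now the alkene. C1 and C8 are the two carbons of the double bond, and each of them holds one hydrogen. C1 carries a methyl group. C8 carries a cyanomethyl group, with a methylene between C8 and the cyano group. The two substituents stand cis across the double bond.

What has to happen? The two ends of the azide, N4 and N5, must each bond to one alkene carbon, and a ring of five atoms closes. How many ways are there to pair those ends with C1 and C8? Two. On path 2, drawn as `FC(F)(F)c1ccc([N:4]=[N+:9]=[N-:5])cc1.C/[CH:1]=[CH:8]\CC#N>>C[C@H:1]1[N:5]=[N:9][N:4](c2ccc(C(F)(F)F)cc2)[C@H:8]1CC#N`, N4-C8 forms and N5-C1 forms, and you arrive at `C[C@H]1N=NN(c2ccc(C(F)(F)F)cc2)[C@H]1CC#N`. On path 1, drawn as `FC(F)(F)c1ccc([N:4]=[N+:9]=[N-:5])cc1.C/[CH:1]=[CH:8]\CC#N>>C[C@H:1]1[N:4](c2ccc(C(F)(F)F)cc2)[N:9]=[N:5][C@H:8]1CC#N`, N4-C1 forms and N5-C8 forms, and you arrive at `C[C@@H:1]1[C@H:8](CC#N)[N:5]=[N:9][N:4]1c1ccc(C(F)(F)F)cc1`. On either path C1-C8 drops to a single bond, and N4-N9 drops to a single bond as well. Compare the two products on the board. In each, the ring nitrogen with the aryl group has one carbon neighbour: C8 with its cyanomethyl group on path 2, and C1 with its methyl group on path 1.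

What would you guess with only these drawings to hand? The forecaster reasoned that the methyl group would be a mild donor and the cyanomethyl group a mild acceptor. The forecaster judged that the bias between C1 and C8 should be small, and that it would not decide the matter. The forecaster thought that N4 would be the end of the azide needing room. The forecaster argued that the cyanomethyl group would be larger and more flexible than the methyl group. The forecaster expected that path 2 would push the aryl ring toward the cyanomethyl arm, and that the cis alkene would give that arm nowhere to turn. The forecaster reasoned that path 1 would relieve that contact. The forecaster expected that path 1 would have the lower barrier, and it guessed a figure for the gap between the two paths.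

What follows is electronic energy at ωB97M-V/def2-TZVP on geometries from B3LYP-D3(BJ)/def2-SVP in the gas phase, with each barrier counted from the separated molecules, wherever nothing else is named. On the two barriers, the blind forecast that path 1 would have the lower barrier holds: the barrier in electronic energy above the separated molecules at ωB97M-V/def2-TZVP//B3LYP-D3(BJ)/def2-SVP in the gas phase on path 1, 17.7 kcal/mol, is lower than that on path 2, 19.0 kcal/mol. The blind forecast of 1.3 kcal/mol for the gap by which path 1 would lie below the other, both barriers taken in electronic energy above the separated molecules at ωB97M-V/def2-TZVP//B3LYP-D3(BJ)/def2-SVP in the gas phase, came out exactly right, which counts as a hit.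

Now put the two paths side by side. Path 1 is favoured over path 2, of the paths computed, and the barrier in electronic energy above the separated molecules at ωB97M-V/def2-TZVP//B3LYP-D3(BJ)/def2-SVP in the gas phase of path 1 lies 1.3 kcal/mol below that of path 2.

What do you find at the two saddle points? Both transition states hold the reacting atoms in a ring of five atoms. Bond orders are Wiberg bond orders in the IAO basis and charges are IAO charges, at B3LYP-D3(BJ)/def2-SVP. How far along is each path at that point? The transition state is early in both paths. The two paths are about the same in the mean share of their change in bond order that the two forming bonds have made, the charge on N4, the charge on N5 and the synchronicity, all at the transition state.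

Where, then, can you tell the two apart? Look at the alkene carbons. C8 meets N4 on path 2, and C1 meets N4 on path 1. For the pairing drawn with N4 on C8, the optimised structure has a charge of -0.10 e on C8 at the transition state of path 2 and a charge of -0.12 e on C1. Swap the partners, and the structure carries a charge of -0.08 e on C1 at the transition state of path 1 and a charge of -0.14 e on C8.

What about the other end of each path, the two finished rings? The reaction energy in electronic energy between the separate, relaxed molecules of the two sides at ωB97M-V/def2-TZVP//B3LYP-D3(BJ)/def2-SVP in the gas phase on path 2, -32.2 kcal/mol, and that on path 1, -32.8 kcal/mol, are about the same.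

One more pair of barriers is worth your attention, from the functional and basis set that built the geometries. The barrier in electronic energy above the separated molecules at B3LYP-D3(BJ)/def2-SVP in the gas phase on path 2, 12.2 kcal/mol, is higher than that on path 1, 11.1 kcal/mol.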